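Student: When you say "the barrier" of this step, which number do you mean, given that one saddle point can be quoted in several ways?

Tutor: Let us begin with the drawing: `COC(OC)c1cccc[c:4]1[N+:9]#[C-:6]>>COC(OC)c1cccc[c:4]1[C:6]#[N:9]`. C4 is a carbon of a benzene ring, and it carries N9, which is triply bonded to the terminal carbon C6. As drawn, N9 bears a positive formal charge and C6 a negative one. The ring carbon next to C4 holds a carbon with two methoxy groups and one hydrogen. Across the arrow, C4-N9 breaks and C4-C6 forms, while C6 and N9 stay joined to each other.

As drawn, from left to right, this step is a rearrangement of an isocyanide to a nitrile.

So two questions are open. How high does the saddle point stand, and how does its number move from one kind of energy to the next? We need a convention for that: what follows is electronic energy at ωB97M-V/def2-TZVP on geometries from B3LYP-D3(BJ)/def2-SVP in the gas phase wherever nothing else is named, with each barrier counted from the reactant at its lowest located minimum.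

On that footing, the step has a barrier of 36.8 kcal/mol in electronic energy above the reactant at its lowest located minimum at ωB97M-V/def2-TZVP//B3LYP-D3(BJ)/def2-SVP in the gas phase.

Zero-point energy is the vibrational energy that a molecule keeps even at absolute zero. Adding it gives a barrier of 35.2 kcal/mol in electronic energy with zero-point energy above the reactant at its lowest located minimum at ωB97M-V/def2-TZVP//B3LYP-D3(BJ)/def2-SVP in the gas phase. Going from electronic energy to electronic energy with zero-point energy at B3LYP-D3(BJ)/def2-SVP in the gas phase lowers the barrier, counted from the reactant at its lowest located minimum, by 1.6 kcal/mol.

Enthalpy is the next kind along. Here the step shows a barrier of 35.1 kcal/mol in enthalpy above the reactant at its lowest located minimum at ωB97M-V/def2-TZVP//B3LYP-D3(BJ)/def2-SVP in the gas phase.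

Free energy comes after that, first with every mode treated alike. The calculation arrives at a barrier of 35.6 kcal/mol in free energy (harmonic, 1 atm) above the reactant at its lowest located minimum at ωB97M-V/def2-TZVP//B3LYP-D3(BJ)/def2-SVP in the gas phase.

Now take the treatment of the low modes. The step then has a barrier of 35.5 kcal/mol in free energy (low modes after Grimme, 1 atm) above the reactant at its lowest located minimum at ωB97M-V/def2-TZVP//B3LYP-D3(BJ)/def2-SVP in the gas phase.

The standard state is the remaining change. Here we find a barrier of 35.6 kcal/mol in free energy (harmonic, 1 M) above the reactant at its lowest located minimum at ωB97M-V/def2-TZVP//B3LYP-D3(BJ)/def2-SVP in the gas phase, and beside it a barrier of 35.5 kcal/mol in free energy (low modes after Grimme, 1 M) above the reactant at its lowest located minimum at ωB97M-V/def2-TZVP//B3LYP-D3(BJ)/def2-SVP in the gas phase.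

From where does the count start? This step has one reactant molecule. The path offers a starting point of its own, and from there the step has a barrier of 36.8 kcal/mol in electronic energy above the minimum at the reactant end of the path at ωB97M-V/def2-TZVP//B3LYP-D3(BJ)/def2-SVP in the gas phase.

And where does the step lead? It ends at the nitrile drawn on the right, with a reaction energy in electronic energy between the minima at the two ends of the path at ωB97M-V/def2-TZVP//B3LYP-D3(BJ)/def2-SVP in the gas phase that comes to -19.7 kcal/mol. Beside that stands a reaction energy in electronic energy between the minima at the two ends of the path at B3LYP-D3(BJ)/def2-SVP in the gas phase that comes to -19.1 kcal/mol.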